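`CC(C)C[CH2:8][CH2:3][Se@@:5](C)=[O:1]`

The bonds H8-O1, H8-C8 and C3-Se5 are the ones to be made and broken in `CC(C)C[CH2:8][CH2:3][Se@@:5](C)=[O:1]>>CC(C)C[CH:8]=[CH2:3].C[Se:5][OH:1]`. As drawn, from left to right, this step is a selenoxide syn elimination. The reactant, `CC(C)C[CH2:8][CH2:3][Se@@:5](C)=[O:1]`, is one molecule, drawn with no formal charges. Its selenium atom, Se5, carries three groups: a methyl group, the oxygen O1 drawn with a double bond, and the methylene carbon C3. The drawing also marks Se5 as a stereocentre. C3 bears two hydrogens and links Se5 to C8. C8 is another methylene carbon: one of its two hydrogens is H8, and its remaining substituent is an isobutyl group, which ends in a branch of two methyl groups. As drawn, O1, Se5, C3, C8 and H8 are joined in that order, with O1 and H8 at the two ends of this chain.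

One bond forms: H8-O1, which places a hydrogen on the oxygen. Two bonds break: H8-C8, which takes H8 from C8, and C3-Se5, which separates the selenium from the carbon chain. C8-C3 rises to a double bond, and Se5-O1 drops to a single bond. The methyl group on Se5 and the isobutyl group on C8 stay where they are drawn. One molecule on the left gives two on the right, both drawn uncharged. The first, `[CH2:3]=[CH:8]CC(C)C`, is a terminal alkene: C3 now bears two hydrogens, and C8 bears one hydrogen and the isobutyl group. The other, `C[Se:5][OH:1]`, is a selenenic acid: Se5 now bears the methyl group and O1, and O1 bears Se5 and the former H8.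

Both barriers are electronic energies in the gas phase, counted from the reactant at its lowest located minimum, on geometries from B3LYP-D3(BJ)/def2-SVP. The barrier of this step: 18.7 kcal/mol at B3LYP-D3(BJ)/def2-SVP; 26.4 kcal/mol at ωB97M-V/def2-TZVP; the move, +7.7 kcal/mol. Its class, 57 steps computed alike, has a median of +7.7 kcal/mol for that change, with eight of ten from +6.2 kcal/mol to +8.8 kcal/mol: this step lies inside that span. A next step of this class computed alike: its barrier at B3LYP-D3(BJ)/def2-SVP plus the class's median, give or take 1.5 kcal/mol, is what to expect at ωB97M-V/def2-TZVP: it held in eight of ten or more of these steps. On this step itself 18.7 kcal/mol with the median added gives 26.4 kcal/mol, 0.0 kcal/mol from the 26.4 kcal/mol at ωB97M-V/def2-TZVP: within that allowance; with nothing added the two barriers lie 7.7 kcal/mol apart; this step is itself among the 57 steps counted.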